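Student: In `N#CC[C@@:7]1([Br:9])[N:2]=[N:8]1>>N#CC[C:7][Br:9].[N:2]#[N:8]`, what actually happens at C7, and how high is the climb?

Tutor: Start with the bonds. C7-N2 and C7-N8 have to break, and the drawing shows no new bond to any other atom. N2 and N8 stay joined: N2-N8 is a double bond on the left and the triple bond of dinitrogen on the right. The step drawn here, read from left to right, is a loss of dinitrogen from a diazirine to a carbene.

Now look at what surrounds the reacting centre. The reactant holds a three-membered ring. Its one carbon, C7, carries Br9 and a methylene group that bears a cyano group. On the right of the arrow, C7 keeps just these two groups, and the nitrogen pair has left as a separate molecule.

The optimised reactant has C7-N2 measuring 1.45 Å at the reactant end of the path and C7-N8 measuring 1.45 Å. That leaves several questions open. Do the two ring bonds stretch by the same amount on the way to the transition state? How far has each one come there? Where does that point lie between the two ends? What happens to the bonds that stay, and does charge move onto C7?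

Take the distances to begin with. The transition state has 2.06 Å for C7-N2 and 1.77 Å for C7-N8 at the transition state. To go further we need bond orders and charges. By bond order is meant the Wiberg bond order in the IAO basis, by charge the IAO charge, at B3LYP-D3(BJ)/def2-SVP. In those terms, the bond order of C7-N8 at the transition state, 0.62, is larger than that of C7-N2, 0.50. As for progress, C7-N2 stands at 48% of its change in bond order at the transition state, and C7-N8 stands at 36% of its change in bond order. The two breaking bonds have made 42% of their change in bond order on average, and the saddle point is central. Along the path the bonds change in one stage.

What motion carries the molecule across this point? The transition state has a single imaginary frequency of 504i cm-1. Within that motion, C7-N2 makes up 59% of the stretching of the two breaking bonds in the imaginary mode, and C7-N8 makes up 41% of the stretching of the two breaking bonds in the imaginary mode.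

For the bonds that stay, the calculation has an N2-N8 bond order of 2.42 at the transition state and a C7-Br9 bond order of 1.15. And the charge on the carbon? The optimised structures have C7 with a charge of 0.10 e at the reactant end of the path and C7 with a charge of -0.11 e at the transition state.

With the structure of the saddle point in hand, we can ask how high the climb is and where the step ends. Barriers are counted from the minimum at the reactant end of the path; unless something else is named they are given in free energy (low modes after Grimme, 1 atm), in the gas phase, at B3LYP-D3(BJ)/def2-TZVP//B3LYP-D3(BJ)/def2-SVP. The climb comes out as a 26.4 kcal/mol barrier above the minimum at the reactant end of the path, in free energy (low modes after Grimme, 1 atm) at B3LYP-D3(BJ)/def2-TZVP//B3LYP-D3(BJ)/def2-SVP in the gas phase. The step closes with a reaction energy of -1.9 kcal/mol between the minima at the two ends of the path, in free energy (low modes after Grimme, 1 atm) at B3LYP-D3(BJ)/def2-TZVP//B3LYP-D3(BJ)/def2-SVP in the gas phase.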